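The forecaster could see the drawn structures, the atom labels and the list of bonds that change, and it could see no number from the calculation: no energy, no length, no charge. The step as drawn is `[H]/N=[C:2](\[CH:1]=O)[CH:6](C)C>>C[C:6](C)=[C:2]=N.O=[CH2:1]`.

Read from left to right, the starting material is a small imine. C2 carries the nitrogen through a double bond and holds two further carbons: C1, the aldehyde carbon, and C6, which bears two methyl groups and H6. On the right stand two fragments. One keeps C6, C2 and the nitrogen in a chain of two cumulated double bonds. The other is formaldehyde, built from C1, its oxygen and H6. To get from one side to the other, H6 has to leave C6 and land on C1: C1-H6 forms, C6-H6 breaks, C2-C1 breaks, and C6-C2 rises to a double bond. The reacting atoms H6, C6, C2 and C1 form a ring of four atoms at the transition state.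

The forecaster reasoned from that ring. The forecaster argued that a four-membered array would suffer from poor orbital alignment. It expected a barrier above what a fragmentation through a larger ring would need. The forecaster thought the two methyl groups on C6 would lower the barrier somewhat. Even so, the forecaster judged that the penalty of the ring would outweigh that help. The forecaster expected the step to cost energy overall, and it reasoned that the transition state should then resemble the products. By that reasoning the C2-C1 bond should be considerably stretched. The C6-H6 bond should be largely broken, with H6 closer to being shared than bound to C6. The forecaster concluded that the transition state would be late.

Now to the calculation, and to the saddle point it locates between the two ends of the path. That structure has a single imaginary frequency of 799i cm-1. A chemist wants to know what moves in that mode. C6-H6 makes up 85% of the stretching of the three forming and breaking bonds in the imaginary mode, while C1-H6 makes up 13% of the stretching of the three forming and breaking bonds in the imaginary mode, and C2-C1 makes up 1% of the stretching of the three forming and breaking bonds in the imaginary mode.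

Take the bond that H6 leaves. The starting imine has C6-H6 measuring 1.10 Å at the reactant end of the path, and next comes C6-H6 measuring 1.91 Å at the transition state. The forecast of 1.45 Å for C6-H6 came out 0.46 Å too short.

The next bond to look at is the one that holds the aldehyde carbon on the skeleton. Here the structures give C2-C1 measuring 1.51 Å at the reactant end of the path, then C2-C1 measuring 1.55 Å at the transition state. For this carbon-carbon bond, the forecast of 2.10 Å for C2-C1 came out 0.55 Å too long.

The new partner of the hydrogen is C1. Its bond to H6 appears with C1-H6 measuring 1.22 Å, set beside C1-H6 measuring 1.12 Å at the product end of the path.

Lengths are one reading of a structure, and a chemist likes a second one. By bond order is meant the Wiberg bond order in the IAO basis, by charge the IAO charge, at B3LYP-D3(BJ)/def2-SVP. The carbon that gives up the hydrogen comes with C6 with a charge of -0.10 e at the reactant end of the path, and next comes C6 with a charge of 0.16 e at the transition state. The carbon that receives it comes with C1 with a charge of 0.23 e at the reactant end of the path, then C1 with a charge of 0.03 e at the transition state.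

The saddle point holds a bond order of 0.15 for C6-H6 and a bond order of 0.87 for C2-C1. Beside them stand a bond order of 0.71 for C1-H6 and a bond order of 1.02 for C6-C2. Put as progress, C6-H6 stands at 83% of its change in bond order, and C1-H6 stands at 78% of its change in bond order. C2-C1 stands at 12% of its change in bond order. On average the three forming and breaking bonds stand at 58% of their change in bond order, with a synchronicity of 0.60 at the transition state. Along the path C6-H6 and C1-H6 change together, and along the path C2-C1 lags behind C6-H6. Along the path the bonds change in one stage. As for the look of the saddle point, the blind forecast that the transition state would be late does not hold: the transition state is central.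

That leaves the energy of the step. Energies are given in electronic energy at ωB97M-V/def2-TZVP//B3LYP-D3(BJ)/def2-SVP in the gas phase, unless something else is named, and a barrier is counted from the minimum at the reactant end of the path. The step comes with a reaction energy in electronic energy between the minima at the two ends of the path at ωB97M-V/def2-TZVP//B3LYP-D3(BJ)/def2-SVP in the gas phase that comes to 33.0 kcal/mol. For the climb itself, keeping the structures of the saddle point and of the minima on both sides as B3LYP-D3(BJ)/def2-SVP gave them, the barrier in electronic energy above the minimum at the reactant end of the path in the gas phase is 77.8 kcal/mol at B3LYP-D3(BJ)/def2-SVP, 84.1 kcal/mol at M06-2X/def2-TZVP and 82.5 kcal/mol at ωB97M-V/def2-TZVP. The blind forecast of 66.0 kcal/mol for the barrier in electronic energy above the minimum at the reactant end of the path at ωB97M-V/def2-TZVP//B3LYP-D3(BJ)/def2-SVP in the gas phase came out 16.5 kcal/mol too low.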